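Look at the two structures with me, and start where the forecaster started. The forecaster thought at once of a cycloaddition between a ring diene and an alkene that carries an amide group. You can read the bookkeeping off the drawing yourself. The reaction is `Cl[C:5]1=[CH:2][CH:4]=[CH:6]C1.CNC(=O)[CH:1]=[CH2:8]>>CNC(=O)[C@@H:1]1[C@:5]2(Cl)C[C@@H:6]([CH:4]=[CH:2]2)[CH2:8]1`, and partner A is `Cl[C:5]1=[CH:2][CH:4]=[CH:6]C1`, which bears C2, C4, C5 and C6, and partner B is `[CH2:8]=[CH:1]C(=O)NC`, which bears C1 and C8. C5 bears the chlorine, and C6 is the other end of the diene. C1 bears the amide group, and C8 is the methylene end. C5-C1 forms and C6-C8 forms, C2-C4 rises to a double bond, C2-C5, C4-C6 and C1-C8 drop to single bonds, and the product is a bicyclic skeleton with the chlorine at a bridgehead. The reacting atoms form a ring of six atoms at the transition state, on the exo path with the amide carbonyl s-cis to the C1-C8 double bond.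

What did the forecaster make of the electrons? The forecaster reasoned that the amide carbonyl would pull electron density out of the alkene. It reasoned that the ring diene would be locked in the shape it needs and should cost little to distort. The chlorine was thought to weaken the diene a little by induction, and the forecaster judged that the diene would stay reactive. From this the forecaster concluded that the barrier should be that of a reactive ring diene, raised somewhat by the exo and s-cis approach.

And the two new bonds? The forecaster argued that C5 would be the more encumbered end, since it carries the chlorine, and that C1 would be encumbered by its amide group. It expected C5-C1 to be the longer contact at the transition state, and it expected C6-C8 to be the shorter one. The forecaster pictured both contacts as still stretched, and it guessed an early transition state.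

Now to the computed saddle point. How many stages does the path have? In the calculation, the path has a single stage, and the saddle point carries a single imaginary frequency of 462i cm-1. Take the chlorine end to begin with: the optimised structure has C5-C1 at 2.40 Å at the transition state. On this contact, the forecast of 2.45 Å for C5-C1 came out 0.05 Å too long, which counts as a hit. Turn now to the unsubstituted ends, where you find C6-C8 at 2.09 Å. The forecast of 2.18 Å for C6-C8 came out 0.09 Å too long, which counts as a hit.

Lengths are one way of looking; bond orders are another. A word on definitions before you use them: the charges are IAO charges and the bond orders are of Wiberg's kind, in the IAO basis, at B3LYP-D3(BJ)/def2-SVP. At the chlorine end, C5-C1 has covered 30% of the way to its product bond order at the transition state, and at the methylene end, C6-C8 has covered 46% of the way to its product bond order. Averaged over the pair, the two forming bonds have made 38% of their change in bond order on average. Where does that place the saddle point along the path? As to its position, the blind forecast that the transition state would be early holds: the transition state is early.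

Does charge pass between the two molecules? The analysis says that partner A has given up 0.08 e of charge at the transition state. The frontier orbitals can be set beside that figure: the gap from the HOMO of partner B to the LUMO of partner A at B3LYP-D3(BJ)/def2-SVP, 6.0 eV, is larger than the gap from the HOMO of partner A to the LUMO of partner B at B3LYP-D3(BJ)/def2-SVP, 5.0 eV.

That leaves the energies, and you need the convention for them: energies are given in enthalpy at ωB97M-V/def2-TZVP//B3LYP-D3(BJ)/def2-SVP in the gas phase, unless something else is named, and a barrier is counted from the separated molecules. For the overall change the computation yields a reaction energy of -29.4 kcal/mol in enthalpy between the separate, relaxed molecules of the two sides at ωB97M-V/def2-TZVP//B3LYP-D3(BJ)/def2-SVP in the gas phase. How high is the climb to the saddle point? The calculation gives a barrier in enthalpy above the separated molecules at ωB97M-V/def2-TZVP//B3LYP-D3(BJ)/def2-SVP in the gas phase that comes to 13.8 kcal/mol. For the height, the blind forecast of 16.5 kcal/mol for the barrier in enthalpy above the separated molecules at ωB97M-V/def2-TZVP//B3LYP-D3(BJ)/def2-SVP in the gas phase came out 2.7 kcal/mol too high.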